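`CC(=O)[N-:1]/[N+:7](C)=[N:6]/C.C[C:5]#[CH:2]>>CC(=O)[N:1]1[N:7](C)[N:6](C)[C:5](C)=[CH:2]1`

`CC(=O)[N-:1]/[N+:7](C)=[N:6]/C.N#CC[C:5]#[CH:2]>>CC(=O)[N:1]1[N:7](C)[N:6](C)[C:5](CC#N)=[CH:2]1`

As drawn, from left to right, either reaction is a 1,3-dipolar cycloaddition of an azimine to an alkyne.

The methyl member and the cyanomethyl member differ at one position, the group on C5 of the alkyne: a methyl group in the methyl member and a cyanomethyl group in the cyanomethyl member, where a methylene carbon links the cyano group to C5. Everything else in the two drawings is identical. The other alkyne carbon, C2, bears a hydrogen, and C5-C2 is a triple bond. The partner in both members is the same azimine, an open chain of three nitrogens. N1 carries the acetyl group and a formal negative charge; the central N7 carries a methyl group and a formal positive charge; N6 carries a methyl group and is joined to N7 by a double bond. Two bonds form, N6-C5 and N1-C2, and no bond breaks as drawn. N6-N7 drops to a single bond, and C5-C2 drops to a double bond. The varied group sits directly on C5, an atom that gains a bond. Each product is a neutral five-membered ring of N1, N7, N6, C5 and C2, with a double bond between C5 and C2, methyl groups on N6 and N7, the acetyl group on N1 and the varied group on C5.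

Gaps of 1.0 kcal/mol or less are left uncalled; every barrier below is an electronic energy at B3LYP-D3(BJ)/def2-SVP; either member's barrier starts from the separated molecules; the energies in both media rest on the geometries optimised in the gas phase.

In the gas phase one finds a barrier of 8.2 kcal/mol for the methyl member and of 6.0 kcal/mol for the cyanomethyl member: the two lie 2.2 kcal/mol apart, and the cyanomethyl member has the lower barrier.

The methyl member's barrier stands at 10.0 kcal/mol and the cyanomethyl member's at 8.7 kcal/mol in a conductor-like polarizable continuum model of toluene; the cyanomethyl member's is the lower by 1.3 kcal/mol.

With the change of medium the methyl member's barrier moves by +1.8 kcal/mol and the cyanomethyl member's by +2.7 kcal/mol; with its sign, as the cyanomethyl member's barrier less the methyl member's, the gap reads -2.2 kcal/mol and then -1.3 kcal/mol: a move of 0.9 kcal/mol.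

Among 532 counted pairs that 359 reactions of the class form, the same change of medium moves a barrier by 2.0 kcal/mol in the median and a pair's gap by 0.6 kcal/mol, sizes without sign; eight of ten gaps move by 1.2 kcal/mol or less; counted over the 355 pairs whose gap is called in the gas phase: the same order in the conductor-like model of toluene in 325, the other order in 2, too close to call in 28; this pair is among those counted.

When a further pair of the class is taken up, carry the gap over from the gas phase to the conductor-like model of toluene unchanged and allow 1.2 kcal/mol, which covers eight cases of ten; a barrier by itself moves by 2.0 kcal/mol in the median, at least twice as far as a gap (0.6 kcal/mol); these numbers are on the change of medium alone, not on how true the continuum model is.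

Here the gap moves by 0.9 kcal/mol and so lies within the 1.2 kcal/mol that eight of ten keep; the pair's order holds: the cyanomethyl member has the lower barrier in the gas phase and in the conductor-like model of toluene.

How often such an estimate holds was counted on some computed cases of the class; for further cases it may hold less often.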